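How high is the barrier for this step, and how long is the forming bond at its transition state: `Oc1c(c2c(O[C@@](C(=O)N3CCN(CC3)Cc3ccc([c:1]c(c3=O)OC[CH:6]=[CH2:4])C(C)C)(C)CC2)c(C)c1C)C>>C1CN(CCN1Cc1c(=O)c2OC[CH:6][CH2:4][c:1]2c(cc1)C(C)C)C([C@@]1(C)Oc2c(CC1)c(c(c(c2C)C)O)C)=O`?

Let us begin with what the drawing shows. The seven-membered ring carries a carbonyl group and the allyloxy group. C1 is the ring carbon with the open valence. One neighbour of C1 bears the isopropyl group, and the other neighbour bears the allyloxy oxygen. C4 is the terminal methylene of the allyl group, and C6 is the alkene carbon next to it. The bond C4-C1 forms, and C4-C6 becomes single. In the product, C6 bears the unpaired electron.

The drawing shows a six-membered ring closure by an aryl radical onto an allyl group.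

The forecaster reasoned that a radical of this type was very reactive. It argued that changing the alkene pi bond into a strong sigma bond should release much energy. The forecaster expected a long forming bond at the transition state for that reason. It thought that the short tether would have to bend, and that this bending would add to the cost of the closure. The forecaster concluded that the ring constraint would make the forming bond shorter than in an unconstrained addition. It expected a barrier set by these two opposing influences.

Now to the calculated geometry. The optimised structure shows C4-C1 measuring 2.27 Å at the saddle, beside C4-C6 of length 1.35 Å in the transition structure. For comparison, the calculation also has C4-C6 of length 1.32 Å in the path's first minimum and a C4-C6 distance of 1.48 Å at the end of the path, with C4-C1 measuring 1.53 Å at the path's product end. Concerning the new bond, the blind guess of 2.30 Å for C4-C1 in the transition state is 0.03 Å longer than the calculated value.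

That leaves the energies. For these, barriers start from the reactant-side minimum, as gas-phase electronic energy. The geometries and energies were obtained with OrbMol v2, which is a neural network potential. The closure faces a 12.5 kcal/mol barrier. The blind guess of 7.0 kcal/mol for the barrier lies 5.5 kcal/mol under the calculated value. The step comes with a -22.3 kcal/mol reaction energy from the first minimum to the last. The path began from a single starting conformer. The potential stands in for ωB97M-V/def2-TZVPD.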